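`C(CCCCC[C@@H]1[N:6](C[C@@H](O)[C@@H](O)[C@@H]1O)C)CC.C=C[CH2:1][Br:2]`

Two bonds are on our board, N6-C1 to be made and C1-Br2 to be broken, in the step `C(CCCCC[C@@H]1[N:6](C[C@@H](O)[C@@H](O)[C@@H]1O)C)CC.C=C[CH2:1][Br:2]>>C=C[CH2:1][N@+:6]1(C)C[C@@H](O)[C@@H](O)[C@H](O)[C@@H]1CCCCCCCC.[Br-:2]`. The step is a substitution of halide by a tertiary amine. Let us read the partners. The substrate carries a six-membered ring with three hydroxyl groups and an octyl chain. Its nitrogen, N6, bears a methyl group, a ring methylene and the ring carbon with the octyl chain. In the allyl bromide, C1 is a methylene carbon holding Br2 on one side and a vinyl group on the other. In the product, N6 holds four carbons and a formal positive charge, and Br2 stands alone as bromide. The hydroxyl groups and the octyl chain stay as drawn on both sides. For reference, the allyl bromide has C1-Br2 of length 1.96 Å at the reactant end, and the product has N6-C1 measuring 1.53 Å at the path's end. What lengths do N6-C1 and C1-Br2 have at the saddle point? The saddle point shows an N6-C1 distance of 1.99 Å and C1-Br2 at 2.55 Å at the transition state. GFN2-xTB gave charges and Wiberg bond orders. Which of the two bonds has changed further in that picture? The calculation puts an N6-C1 bond order of 0.34 in the transition state beside a C1-Br2 bond order of 0.45. Which way does charge move between the two partners? The substrate has given up charge at the transition state, and the allyl bromide has taken up charge at the transition state. We come now to the energy: how high is the climb? The measure is gas-phase free energy (low modes after Grimme, at 298 K and 1 atm), from the separated molecules, if nothing else is said. Behind energies and geometries stands OrbMol v2, which is a neural network potential. The computation returns a 34.3 kcal/mol barrier. The barrier comes from one starting conformer. The potential aims to copy ωB97M-V/def2-TZVPD.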